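How far is the barrier of a step like this one corrected, and what margin do I keep for a further step like it?

Read the groups off the drawing first, in `[H]/[N:2]=[C:1]1/CO[C@H:3](C)[O:9]1>>C[C@H:3]1OC[C:1](=[O:9])[NH:2]1`: C3 carries a methyl group and one hydrogen, and a methylene group stands next to C1. The steps classed with this one are steps that start from one molecule, taken from two public data sets and computed anew; they share one pattern of bonds with it: a carbon-nitrogen bond forms, a carbon-oxygen bond breaks, a carbon-oxygen single bond becomes a double bond and a carbon-nitrogen double bond becomes a single bond. Of a structure only the changing bonds, and which of them have an atom in common, decide on membership; 9 non-hydrogen atoms is the largest member's size.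

The reactant is a five-membered ring made of C1, the methylene carbon, an unlabelled oxygen, C3 and O9. C3 stands between the two ring oxygens, and C1 stands between O9 and the methylene carbon. Outside the ring, C1 carries N2 through a double bond, and N2 bears one hydrogen. Neither molecule carries a formal charge. In the step, the C3-O9 bond breaks and the C3-N2 bond forms. C1-O9 rises to a double bond, and C1-N2 drops to a single bond. At the saddle point the reacting atoms C1, N2, C3 and O9 form a ring of four atoms. What is new in the product is a five-membered ring closed through N2, in which C3 bears N2 and the unlabelled oxygen, while O9 stands outside the ring as the carbonyl oxygen on C1 and N2 bears C1, C3 and its hydrogen.

The two barriers are taken from the minimum at the reactant end of the path; one level serves throughout, B3LYP-D3(BJ)/def2-SVP in the gas phase, for geometries and harmonic frequencies too; in this class one molecule passes through the saddle point. To the electronic barrier is added the change in zero-point energy, the energy that a molecule's vibrations keep even at absolute zero. This step has an electronic barrier of 57.3 kcal/mol; with zero-point energy it stands at 54.7 kcal/mol: a correction of -2.6 kcal/mol. In the 46 steps counted for this class the median correction is -2.1 kcal/mol, four in five from -3.1 kcal/mol to -1.1 kcal/mol; this step's correction lies inside that range. The rule to carry over: electronic barrier less 2.1 kcal/mol gives the barrier with zero-point energy, within 1.0 kcal/mol for at least four in five counted steps. For this step the median correction gives 55.2 kcal/mol, the computed barrier 54.7 kcal/mol: a gap of 0.5 kcal/mol, inside the margin.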